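Bonds to account for, read off `C[C:3]#[CH:2].COc1cccc([S:6][OH:9])c1>>COc1cccc([S@@:6](/[CH:2]=[CH:3]/C)=[O:9])c1`: C3-H9 and C2-S6 form, O9-H9 breaks. As drawn, from left to right, this step is a syn addition of a sulfenic acid to an alkyne over five centres, giving the vinyl sulfoxide.

Left side, the alkyne: this is propyne, `[CH:2]#[C:3]C`. C2 is the end carbon and carries one hydrogen; C3 is the inner alkyne carbon and carries the methyl group. The other molecule is `COc1cccc([S:6][OH:9])c1`, a benzene ring with a methoxy group and, meta to it, S6. S6 carries O9, and O9 carries H9.

Right side: one molecule, `C/[CH:3]=[CH:2]/[S@@:6](=[O:9])c1cccc(OC)c1`. H9 passes from O9 to C3, which then holds the methyl group, the former H9 and C2. C2 keeps its own hydrogen and has S6 as its new partner. C3-C2, a triple bond in propyne, is a double bond here, with the methyl group and S6 trans across it, and that places H9 and S6 cis. O9 stays on S6 and has lost its hydrogen; it is drawn with a double bond to sulfur, where the acid has a single one. S6 now has three substituents, the aryl ring, C2 and O9, and is drawn as a stereocentre with one configuration.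

A reaction energy is the difference between the separate, relaxed molecules of the two sides; all energies are electronic energies in the gas phase; the geometries come from B3LYP-D3(BJ)/def2-SVP and stay the same at both levels. The reaction energy of this step is -18.1 kcal/mol at B3LYP/def2-SVP, -23.9 kcal/mol at B3LYP-D3(BJ)/def2-SVP; that is a shift of -5.8 kcal/mol. In this class, with 289 steps counted, the shift has its median at -7.2 kcal/mol; -9.7 kcal/mol to -5.6 kcal/mol holds eight of ten; among those counted, this step lies inside that span. With a further step of this class in hand, the reaction energy at B3LYP-D3(BJ)/def2-SVP is estimated as the one at B3LYP/def2-SVP less 7.2 kcal/mol, usually to within 2.5 kcal/mol, as far as that span reaches from the median; such a margin covers the move from one level to the other and says nothing of the error left at the second. For this step the rule yields -18.1 kcal/mol less 7.2 kcal/mol, that is -25.3 kcal/mol; at B3LYP-D3(BJ)/def2-SVP the calculation gives -23.9 kcal/mol, 1.4 kcal/mol away, inside the margin.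

How often such an estimate holds was counted on some computed cases of the class; for further cases it may hold less often.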